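Exam question: for the reaction `CN(C)C(=O)[N-:9]/[N+:8](C)=[N:7]/C.[CH:2]#[CH:3]>>CN(C)C(=O)[N:9]1[N:8](C)[N:7](C)[CH:2]=[CH:3]1`, which bonds change in this step, and how high is its barrier?

The chain of three nitrogens in `C/[N:7]=[N+:8](\C)[N-:9]C(=O)N(C)C` runs N7, N8, N9, and every one of these atoms carries a substituent. N7 bears a methyl group and is joined to N8 by a double bond. N8, the middle atom, bears a second methyl group and the formal positive charge. N9 bears the formal negative charge and is joined to N8 by a single bond. Its other neighbour is a carbonyl carbon, and that carbon carries a dimethylamino group. The partner `[CH:2]#[CH:3]` is acetylene: C2 and C3 are joined by a triple bond, and each carries one hydrogen and no other group. As drawn, the two carbons differ by their labels alone, and the two ends of the chain differ by their groups.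

The product tells what has to happen. In `CN(C)C(=O)[N:9]1[CH:3]=[CH:2][N:7](C)[N:8]1C` N7 is bonded to C2 and N9 is bonded to C3, so the three nitrogens and the two carbons close a ring of five atoms. N7-C2 forms and N9-C3 forms in the same step. N7-N8 drops to a single bond, and C2-C3 drops to a double bond. The product is drawn with no formal charge: each ring nitrogen has three single bonds. The methyl groups stay on N7 and N8, and the carbonyl group stays on N9, beside C3. At the saddle point the reacting atoms N7, N8, N9, C3 and C2 form a ring of five atoms. What remains is the height of the barrier.

Each number in a solvent rests on single points at the gas-phase geometries, in electronic energy at B3LYP-D3(BJ)/def2-SVP, and is set against the gas phase; the barrier is counted from the complex of the two partners; up to 0.5 kcal/mol counts as about the same. The calculation finds a barrier of 14.8 kcal/mol in the gas phase. In acetonitrile the conductor-like model raises the barrier by 2.7 kcal/mol and SMD raises it by 1.4 kcal/mol. In toluene the conductor-like model raises the barrier by 1.5 kcal/mol and SMD lowers it by 0.2 kcal/mol: the second counts as about the same as in the gas phase. Acetonitrile leaves the barrier 1.2 kcal/mol above where toluene leaves it, both in the conductor-like model. Charges are IAO charges.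

The labelled atoms are N7, N8 and N9 of the chain and C2 and C3 of acetylene: at them N7-C2 forms, N9-C3 forms, N7-N8 drops to a single bond and C2-C3 drops to a double bond. The labelled atoms bear 0.26 e less charge, whatever its sign, at the transition state than at the reactant end of the path. Of every 100 steps computed alike whose labelled atoms bear over 0.10 e less charge, signs aside, at the transition state, acetonitrile in the conductor-like model lowers the barrier in 30, leaves it about the same in 35 and raises it in 35: this step is one of the 35 with the higher barrier; in SMD acetonitrile raises this step's barrier.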